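Which bonds have to be made and broken to get from one side to the other in `C[C:4](=O)[O:1]/[CH:9]=[CH:5]\[CH:8]=[N:6]\c1cccc([N+](=O)[O-])c1>>C[C:4](=O)[N:6](c1cccc([N+](=O)[O-])c1)/[CH:8]=[CH:5]\[CH:9]=[O:1]`?

N6-C4 has to form, and O1-C4 has to break. As drawn, from left to right, this step is a 1,5-shift of an acyl group from oxygen to nitrogen.

Take the left side. It is an enol acetate and an imine in one open chain: O1 is bonded to the acetyl carbon C4 and to C9, C9 is double-bonded to C5, C5 is bonded to C8, and C8 is double-bonded to N6. Besides O1, C4 carries a methyl group and a doubly bonded oxygen. C9, C5 and C8 each carry one hydrogen. N6 carries a phenyl ring with a nitro group meta to the nitrogen. As drawn, O1 and C8 stand cis across the C5-C9 double bond, and C5 and the ring stand trans across the N6-C8 double bond.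

On the right side stands a molecule that is an amide at one end and an aldehyde at the other. N6 has three carbon partners: C4, C8 and the ring carbon of the nitrophenyl group. C8 is double-bonded to C5, C5 is bonded to C9, and C9, with its hydrogen, is the aldehyde carbon, double-bonded to O1. N6 and C9 stand cis across the C8-C5 double bond.

The acetyl carbon C4 passes from O1 to N6.

The comparison is of electronic energies in the gas phase; each reaction energy is taken between the reactant and the product, each at its lowest located minimum; both levels are run on one set of geometries, from B3LYP-D3(BJ)/def2-SVP. For this step the calculation gives a reaction energy of -2.3 kcal/mol at B3LYP-D3(BJ)/def2-SVP and of -1.2 kcal/mol at B3LYP-D3(BJ)/def2-TZVP; that is a shift of +1.1 kcal/mol. For this class (156 counted steps), the median shift is +1.5 kcal/mol, with eight of ten between +0.6 kcal/mol and +2.4 kcal/mol; among those counted, this step lies inside that span. For a further step of this class, the class's rule gives that step's reaction energy at B3LYP-D3(BJ)/def2-TZVP as the one at B3LYP-D3(BJ)/def2-SVP plus 1.5 kcal/mol, with a margin of 0.9 kcal/mol, that span's farthest reach from its median; what the margin covers is the shift's spread among the counted steps, not the error of either level. This step by the rule: -2.3 kcal/mol plus 1.5 kcal/mol comes to -0.8 kcal/mol; the value computed at B3LYP-D3(BJ)/def2-TZVP is -1.2 kcal/mol; the two values lie 0.4 kcal/mol apart, inside the margin.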